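A: Start with the groups on the drawing: `C(c1n[nH]nn1)(=O)N(C[CH:4]=[CH2:5])c1c(c(C(C)=O)cc([c:6]1)CCC)O>>C(c1n[nH]nn1)(N1c2[c:6](c(CCC)cc(C(=O)C)c2O)[CH2:5][CH:4]C1)=O`. C6 is the radical carbon of the aryl ring. One neighbour of C6 bears the propyl group and the other bears the nitrogen. That nitrogen carries the allyl group, which holds C4 and C5, and an acyl group with a tetrazole ring.

B: Which bonds change?

A: C5-C6 forms, and C5-C4 drops to a single bond. In the product the radical sits on C4.

B: What kind of step is that?

A: The reaction is a six-membered ring closure by an aryl radical onto an allyl group.

B: What would one expect from the structures alone?

A: The forecaster reasoned that an aryl radical is very reactive and that addition to a terminal alkene carbon should be easy. It reasoned that the tether would add a penalty for bending the alkene into reach. The forecaster expected some reorganisation cost on top of that. It argued that a strongly exothermic step should have an early transition state with a long forming bond. The tether should compress that approach slightly.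

B: What calculation tests this?

A: OrbMol v2 (a neural network potential) produced both energies and geometries. The zero is the minimum on the reactant side, in gas-phase electronic energy.

B: Then the transition state.

A: The saddle point shows a C5-C6 length of 2.33 Å in the transition state, beside C5-C4 at 1.34 Å in the transition state. The forecast of 2.29 Å for C5-C6 ended up 0.04 Å too short.

B: And the closed ring?

A: It has C5-C6 at 1.51 Å in the path's last minimum and a C5-C4 distance of 1.49 Å at the path's product end.

B: How high does the barrier lie?

A: The computation returns a 3.8 kcal/mol barrier. The blind forecast of 8.0 kcal/mol for the barrier turned out 4.2 kcal/mol too high. The path began from a single initial conformer.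

B: Where does the step finish in energy?

A: The two sides stand apart by a reaction energy of -38.6 kcal/mol between the minima at either end. The potential imitates ωB97M-V/def2-TZVPD.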